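Look at what sits on the reacting atoms in `CC(C)(CC#N)[C:1]#[CH:4].C[S:9][OH:8]>>CC(C)(CC#N)[C:1](=[CH2:4])[S@:9](C)=[O:8]`. C4 is the end of the alkyne and carries one hydrogen. C1, the inner alkyne carbon, is bonded to a quaternary carbon, which holds two methyl groups and a methylene arm ending in the cyano group. In the other molecule, S9 holds a methyl group and O8, and O8 holds H8.

What has to change? Two bonds form, C4-H8 and C1-S9, and one breaks, O8-H8. C1 and C4, joined by a triple bond in the alkyne, are joined by a double bond in the product, where the former H8 stands on C4 and S9 stands on C1, and the S9-O8 bond goes from single to double.

As drawn, from left to right, this step is a syn addition of a sulfenic acid to an alkyne over five centres, giving the vinyl sulfoxide.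

Now to the calculation behind this case. The saddle point and the minima on both sides were optimised at B3LYP-D3(BJ)/def2-SVP, and every other level you meet today is a single point on those structures. So what do you want to know? How high is the saddle point? How much energy does the whole step release? And what becomes of each number when you change the level and keep the structures?

The level is B3LYP-D3(BJ)/def2-SVP in the gas phase and the energies are given in electronic energy, unless something else is named; a barrier is counted from the separated molecules.

Begin at home, then. The optimised structures give a barrier of 6.5 kcal/mol in electronic energy above the separated molecules at B3LYP-D3(BJ)/def2-SVP in the gas phase. For the whole step, the calculation finds a reaction energy in electronic energy between the separate, relaxed molecules of the two sides at B3LYP-D3(BJ)/def2-SVP in the gas phase that comes to -24.4 kcal/mol.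

Next, change the basis set alone. These single points yield a barrier of 6.8 kcal/mol in electronic energy above the separated molecules at B3LYP-D3(BJ)/6-31G(d)//B3LYP-D3(BJ)/def2-SVP in the gas phase. The step as a whole carries a reaction energy in electronic energy between the separate, relaxed molecules of the two sides at B3LYP-D3(BJ)/6-31G(d)//B3LYP-D3(BJ)/def2-SVP in the gas phase that comes to -29.1 kcal/mol. How large is the shift? Set against B3LYP-D3(BJ)/def2-SVP, B3LYP-D3(BJ)/6-31G(d)//B3LYP-D3(BJ)/def2-SVP moves the barrier, counted from the separated molecules, by 0.3 kcal/mol, which counts as about the same, both in electronic energy in the gas phase.

Now leave that basis set in place and take a further level. What do you get for the saddle point? You get a barrier of 12.5 kcal/mol in electronic energy above the separated molecules at M06-2X/6-31G(d)//B3LYP-D3(BJ)/def2-SVP in the gas phase. From one end of the step to the other, there is a reaction energy in electronic energy between the separate, relaxed molecules of the two sides at M06-2X/6-31G(d)//B3LYP-D3(BJ)/def2-SVP in the gas phase that comes to -23.9 kcal/mol. And the shift? Set against B3LYP-D3(BJ)/def2-SVP, M06-2X/6-31G(d)//B3LYP-D3(BJ)/def2-SVP raises the barrier, counted from the separated molecules, by 6.0 kcal/mol, both in electronic energy in the gas phase.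

One level remains, back on the basis set of the optimisation. Its single points yield a barrier of 11.9 kcal/mol in electronic energy above the separated molecules at ωB97X-D/def2-SVP//B3LYP-D3(BJ)/def2-SVP in the gas phase. For the whole step, you have a reaction energy in electronic energy between the separate, relaxed molecules of the two sides at ωB97X-D/def2-SVP//B3LYP-D3(BJ)/def2-SVP in the gas phase that comes to -22.9 kcal/mol. What is the last shift? Set against B3LYP-D3(BJ)/def2-SVP, ωB97X-D/def2-SVP//B3LYP-D3(BJ)/def2-SVP raises the barrier, counted from the separated molecules, by 5.4 kcal/mol, both in electronic energy in the gas phase.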